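`CNC(=O)[c:4]1nc[cH:7][n:9][n:3]1.COC(=O)OC[C:8]#[CH:5]`

Four bonds to sort out here, C4-C5, C7-C8, C4-N3 and N9-C7, all in the step `CNC(=O)[c:4]1nc[cH:7][n:9][n:3]1.COC(=O)OC[C:8]#[CH:5]>>CNC(=O)[c:4]1nc[cH:7][c:8](COC(=O)OC)[cH:5]1.[N:9]#[N:3]`. The step drawn here, read from left to right, is a Diels-Alder reaction of a triazine or pyridazine with an alkyne in which dinitrogen leaves in the same kinetic step. From the saddle point the path followed at this level leads down to the aromatic ring and dinitrogen and passes the bicyclic adduct's geometry without stopping at a minimum.

The triazine `CNC(=O)[c:4]1nc[cH:7][n:9][n:3]1` is a six-membered ring of three nitrogens and three carbons. Note for later: C4 sits between N3 and the unlabelled ring nitrogen, N3 is bonded to N9, and N9 is bonded to C7, which carries a hydrogen. The remaining ring carbon, also with a hydrogen, links C7 to the unlabelled nitrogen. C4 carries the methylamide group, attached through its carbonyl carbon, and N3 and N9 carry nothing beyond their ring bonds. The alkyne `[CH:5]#[C:8]COC(=O)OC` has a hydrogen on its terminal carbon C5. Its internal carbon C8 holds a methylene group, and the oxygen on that methylene belongs to the methyl carbonate group.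

On the product side, C4-C5 and C7-C8 are the new bonds: the two alkyne carbons are tied into the ring at C4 and C7. C4-N3 and N9-C7 break, and N3 and N9 leave as dinitrogen, `[N:9]#[N:3]`, with a triple bond between them. The other product, `CNC(=O)[c:4]1[cH:5][c:8](COC(=O)OC)[cH:7]cn1`, is a pyridine: a six-membered ring with one nitrogen. C5 stands in the place of N3 and C8 in the place of N9. C5-C8, the triple bond of the alkyne, is now a ring bond, and C5, with its hydrogen, lies between C4 and C8.

The two levels differ in how the energy is computed, not in the structures: the geometries are those of B3LYP-D3(BJ)/def2-SVP; reaction energies are differences between the separate, relaxed molecules of the two sides; electronic energies in the gas phase are used throughout. At B3LYP-D3(BJ)/def2-SVP this step's reaction energy is -107.9 kcal/mol; at ωB97M-V/def2-TZVP it is -109.1 kcal/mol, a shift of -1.2 kcal/mol. Among the 296 steps counted for this class, the median shift is -1.8 kcal/mol and eight of ten fall between -2.9 kcal/mol and -1.0 kcal/mol; this step, one of those counted, lies inside that span. Given a further step of the class, the reaction energy at ωB97M-V/def2-TZVP is estimated as the one at B3LYP-D3(BJ)/def2-SVP less 1.8 kcal/mol; 1.1 kcal/mol is the margin, as far as that span reaches from the median; what the margin covers is the shift's spread among the counted steps, not the error of either level; a margin of more than half the median (1.1 kcal/mol on 1.8 kcal/mol) leaves the sign of the shift settled in eight cases of ten and its size open between -2.9 kcal/mol and -1.0 kcal/mol: what carries over is which way, not how far. This step by the rule: -107.9 kcal/mol less 1.8 kcal/mol comes to -109.7 kcal/mol; the calculation at ωB97M-V/def2-TZVP has -109.1 kcal/mol; the two values lie 0.6 kcal/mol apart, inside the margin; without the median shift the two values lie 1.2 kcal/mol apart.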